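Look first at the ring on the left of `C[C@@H:7]1[CH:4]=[C:2](c2ccoc2)[CH2:6][C:9](=O)[O:3]1>>C/[CH:7]=[CH:4]/[C:2](c1ccoc1)=[CH2:6].O=[C:9]=[O:3]`. A methyl group sits on C7, the carbon that carries O3. A furan ring sits on C2, which is double-bonded to C4. C6 is a methylene between C2 and C9, and C9 is a carbonyl carbon bonded to O3. What must change? C6-C9 breaks and C7-O3 breaks. C6-C2 rises to a double bond, C4-C7 rises to a double bond, and C2-C4 drops to a single bond. O3-C9 rises to a double bond.

As drawn, from left to right, this step is a retro-hetero-Diels-Alder loss of carbon dioxide from a 3,6-dihydro-2-pyranone to a diene.

What would you expect from these groups? The forecaster reasoned that the methyl group on C7 should ease the barrier by stabilizing partial positive character at that carbon. It reasoned that the furan ring on C2 should help as well by extending conjugation in the developing diene. The forecaster judged that breaking two sigma bonds would remain the main cost. And the energy of the whole step? The forecaster argued that the new pi bonds should outweigh the two lost sigma bonds. The forecaster concluded that the step should run downhill on electronic energy.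

So how high is the climb? The level is ωB97M-V/def2-TZVP//B3LYP-D3(BJ)/def2-SVP in the gas phase and the energies are given in electronic energy, unless something else is named; a barrier is counted from the reactant at its lowest located minimum. Your starting number is a barrier in electronic energy above the reactant at its lowest located minimum at ωB97M-V/def2-TZVP//B3LYP-D3(BJ)/def2-SVP in the gas phase that comes to 38.1 kcal/mol. The blind forecast of 34.0 kcal/mol for the barrier in electronic energy above the reactant at its lowest located minimum at ωB97M-V/def2-TZVP//B3LYP-D3(BJ)/def2-SVP in the gas phase came out 4.1 kcal/mol too low.

Now let the molecule vibrate. Zero-point energy is the energy of vibration that a molecule keeps even in its lowest state. With it you have a barrier in electronic energy with zero-point energy above the reactant at its lowest located minimum at ωB97M-V/def2-TZVP//B3LYP-D3(BJ)/def2-SVP in the gas phase that comes to 35.7 kcal/mol. The next rung brings a barrier in enthalpy above the reactant at its lowest located minimum at ωB97M-V/def2-TZVP//B3LYP-D3(BJ)/def2-SVP in the gas phase that comes to 35.8 kcal/mol. What about the low modes? Here you read a barrier in free energy (low modes after Grimme, 1 atm) above the reactant at its lowest located minimum at ωB97M-V/def2-TZVP//B3LYP-D3(BJ)/def2-SVP in the gas phase that comes to 35.6 kcal/mol. And the standard state? The calculation has a barrier in free energy (low modes after Grimme, 1 M) above the reactant at its lowest located minimum at ωB97M-V/def2-TZVP//B3LYP-D3(BJ)/def2-SVP in the gas phase that comes to 35.6 kcal/mol.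

Now keep the geometries and swap the method. Keeping the structures of the saddle point and of the minima on both sides as B3LYP-D3(BJ)/def2-SVP gave them, the barrier in electronic energy above the reactant at its lowest located minimum in the gas phase is 32.7 kcal/mol at B3LYP-D3(BJ)/def2-SVP, 32.3 kcal/mol at B3LYP/6-31G(d), 39.6 kcal/mol at M06-2X/def2-TZVP, 34.7 kcal/mol at PBE0-D3(BJ)/def2-TZVP and 38.1 kcal/mol at ωB97M-V/def2-TZVP.

Last comes the surrounding medium. Here going from the gas phase to a conductor-like polarizable continuum model of acetonitrile at B3LYP-D3(BJ)/def2-SVP, in electronic energy, lowers the barrier, counted from the reactant at its lowest located minimum, by 3.9 kcal/mol.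

Where does the step lead? You find a 2.8 kcal/mol reaction energy in electronic energy between the minima at the two ends of the path at ωB97M-V/def2-TZVP//B3LYP-D3(BJ)/def2-SVP in the gas phase. Then comes a 4.7 kcal/mol reaction energy in electronic energy between the separate, relaxed molecules of the two sides at ωB97M-V/def2-TZVP//B3LYP-D3(BJ)/def2-SVP in the gas phase. The blind forecast of -14.0 kcal/mol for the reaction energy in electronic energy between the separate, relaxed molecules of the two sides at ωB97M-V/def2-TZVP//B3LYP-D3(BJ)/def2-SVP in the gas phase came out 18.7 kcal/mol too low.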